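I start with what is drawn. The methoxycarbonyl member is `COC(=O)[C:1]1=[CH:4][CH:2]=[CH:8]C1.c1coc([CH:6]=[O:3])n1>>COC(=O)[C@@:1]12C[C@@H:8]([CH:2]=[CH:4]1)[C@@H:6](c1ncco1)[O:3]2`. The methyl member is `C[C:1]1=[CH:4][CH:2]=[CH:8]C1.c1coc([CH:6]=[O:3])n1>>C[C@@:1]12C[C@@H:8]([CH:2]=[CH:4]1)[C@@H:6](c1ncco1)[O:3]2`. The two differ in the group on C1. C1 is one end of the diene, and the new bond C1-O3 forms there. The other end of the diene is C8, which carries a hydrogen and no group. The new bond C8-C6 forms at that end, to the aldehyde carbon of `[O:3]=[CH:6]c1ncco1`. That makes two forming bonds. C6-O3 drops to a single bond. C2-C4 rises to a double bond. C4-C1 and C8-C2 each drop to a single bond. So the varied group sits directly on a reacting atom.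

What should that group do? The forecaster reasoned that the aldehyde would be the electron-poor partner. The forecaster expected positive character to build at C1 as O3 approached. It reasoned that a methyl group on C1 would stabilize that charge and raise the occupied orbital of the diene. The forecaster argued that the ester would withdraw density from C1 and lower that orbital. The ester would also lose conjugation with the diene as C1 pyramidalized. The forecaster concluded that the methyl member would have the lower barrier. It guessed a definite size for the gap as well.

Energies are given in electronic energy at ωB97M-V/def2-TZVP//B3LYP-D3(BJ)/def2-SVP in the gas phase and a barrier is counted from the separated molecules, unless something else is named. On the order of the two members: the blind forecast that the methyl member would have the lower barrier holds: the barrier in electronic energy above the separated molecules at ωB97M-V/def2-TZVP//B3LYP-D3(BJ)/def2-SVP in the gas phase for the methyl member, 13.2 kcal/mol, is lower than that for the methoxycarbonyl member, 19.4 kcal/mol. As for the size of the gap, the blind forecast of 3.0 kcal/mol for the gap by which the methyl member would lie below the other, both barriers taken in electronic energy above the separated molecules at ωB97M-V/def2-TZVP//B3LYP-D3(BJ)/def2-SVP in the gas phase, came out 3.2 kcal/mol too small. I write the effect down from one member to the other: the barrier in electronic energy above the separated molecules at ωB97M-V/def2-TZVP//B3LYP-D3(BJ)/def2-SVP in the gas phase of the methoxycarbonyl member lies 6.2 kcal/mol above that of the methyl member.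

Now I look inside the two transition states. The reacting atoms form a ring of six atoms there. The varied group sits on C1. My next question is therefore the pair of forming bonds, starting from C1-O3. The methoxycarbonyl saddle point shows 1.93 Å for C8-C6 and 2.02 Å for C1-O3 at the transition state of the methoxycarbonyl member. Its methyl counterpart shows 1.98 Å for C8-C6 and 2.03 Å for C1-O3 at the transition state of the methyl member. The bond orders are of Wiberg's kind, in the IAO basis, at B3LYP-D3(BJ)/def2-SVP. The two members are about the same in the C1-O3 distance, the mean share of their change in bond order that the two forming bonds have made and the synchronicity, all at the transition state.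

I turn to the other forming bond, at the unsubstituted end of the diene. C8-C6 at the transition state of the methyl member, 1.98 Å, is longer than that bond at the transition state of the methoxycarbonyl member, 1.93 Å. Within the methoxycarbonyl member I also rank the two forming bonds: at the transition state of the methoxycarbonyl member, C8-C6 is further along than C1-O3. Where on the path do the saddle points stand? The transition state is central in both members.

Where does each step end? The reaction energy in electronic energy between the separate, relaxed molecules of the two sides at ωB97M-V/def2-TZVP//B3LYP-D3(BJ)/def2-SVP in the gas phase for the methoxycarbonyl member, -7.6 kcal/mol, is higher than that for the methyl member, -14.9 kcal/mol. I end on a second pair of barriers: the barrier in electronic energy above the separated molecules at B3LYP-D3(BJ)/def2-SVP in the gas phase for the methoxycarbonyl member, 18.1 kcal/mol, is higher than that for the methyl member, 11.3 kcal/mol.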